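`O=C1CCC[CH:4]=[C:2]1F.C[C:1](=[O:5])[O:10][OH:3]>>O=C1CCC[C@H:4]2[C@:2]1(F)[O:3]2.C[C:1]([OH:5])=[O:10]`

`O=C1CCC[CH:4]=[C:2]1Cl.C[C:1](=[O:5])[O:10][OH:3]>>O=C1CCC[C@H:4]2[C@:2]1(Cl)[O:3]2.C[C:1]([OH:5])=[O:10]`

Read from left to right, both reactions drawn here are of one class: each is an epoxidation of an alkene by a peracid (the Prilezhaev reaction).

The fluoro member and the chloro member share their oxidant, peracetic acid, and the skeleton of their alkene. That alkene is a six-membered cyclic ketone with one ring double bond, which joins C4 and C2. C4 carries one hydrogen, and C2 is bonded to the ketone carbon. In the peracid, C1 bears the doubly bonded O5 and the single-bonded O10; O10 is linked to O3, and O3 carries H3. The bond changes are alike in the two reactions. O3 passes to the alkene: C4-O3 and C2-O3 form, O3-O10 and O3-H3 break, and H3-O5 forms. C4-C2 drops to a single bond, O10-C1 rises to a double bond and C1-O5 drops to a single bond. The one group that differs is the halogen on C2: fluorine in the fluoro member, chlorine in the chloro member. It stands directly on a reacting atom, one that gains a bond to O3, and it stays on C2. The products are acetic acid, with the former H3 bonded to O5, and an epoxide fused to the ketone ring, with O3 bridging C4 and C2 and the halogen on the epoxide carbon beside the ketone carbon.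

Both media are asked on one set of geometries, optimised in the gas phase; a barrier means, for both members, the height above the separated molecules; all barriers here are electronic energies from one level, B3LYP-D3(BJ)/def2-SVP; two barriers that lie 1.0 kcal/mol or less apart count as too close to call. The fluoro member's barrier stands at 13.3 kcal/mol and the chloro member's at 14.5 kcal/mol in the gas phase; between the two lies a gap of 1.2 kcal/mol, the fluoro member being the lower. In a conductor-like polarizable continuum model of acetonitrile one finds a barrier of 13.5 kcal/mol for the fluoro member and of 15.9 kcal/mol for the chloro member: the fluoro member has the lower one, by 2.4 kcal/mol. From the gas phase to the conductor-like model of acetonitrile the fluoro member's barrier moves by +0.2 kcal/mol and the chloro member's by +1.4 kcal/mol; the chloro member's barrier less the fluoro member's makes a gap of +1.2 kcal/mol before the change and of +2.4 kcal/mol after, a move of 1.2 kcal/mol. Among 539 counted pairs that 397 reactions of the class form, the median size of a barrier's move is 1.7 kcal/mol, that of a gap's move 0.5 kcal/mol; 1.3 kcal/mol or less holds for eight of ten gaps; of the 380 pairs whose gap is called in the gas phase, the order is kept in the conductor-like model of acetonitrile by 320, turned round by 3 and too close to call for 57; this pair is one of those counted. As for a further pair of this class, the gap in the gas phase stands for the gap in the conductor-like model of acetonitrile, give or take 1.3 kcal/mol in eight cases of ten; a barrier by itself moves by 1.7 kcal/mol in the median, at least twice as far as a gap (0.5 kcal/mol); these numbers leave aside how near the continuum model comes to the truth. The gap of this pair moves by 1.2 kcal/mol, which lies within the 1.3 kcal/mol of eight in ten; and the order stands: the lower barrier is the fluoro member's in the gas phase and in the conductor-like model of acetonitrile.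

How often such an estimate holds was counted on some computed cases of the class; for further cases it may hold less often.

B3LYP-D3(BJ)/def2-SVP puts the gas-phase barriers too low. On the same geometries ωB97M-V/def2-TZVP gives gas-phase barriers of 26.0 kcal/mol for the fluoro member and 27.9 kcal/mol for the chloro member, though it may overshoot there.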